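Bonds to make and break in `O=C1CC[N+:1](=[CH2:9])[N-:4]1.C[C:5]#[C:2]CO>>C[C:5]1=[C:2](CO)[CH2:9][N:1]2CCC(=O)[N:4]21`: C9-C2 forms, joining the exocyclic methylene carbon of the ring molecule to the alkyne carbon that carries the hydroxymethyl group, and N4-C5 forms, joining the ring's negatively charged nitrogen to the alkyne carbon that carries the methyl group. In the same step, C9-N1 drops to a single bond and C2-C5 drops to a double bond; nothing breaks outright. The ring molecule is neutral overall: a five-membered ring with two neighbouring nitrogens, one carbonyl group and two ring methylene groups. As drawn, N1 has the formal positive charge and the double bond out of the ring, and N4 has the formal negative charge and sits next to the carbonyl carbon. The other molecule is an alkyne with a substituent on each end, its hydroxyl group one carbon away from C2. The product gains a second five-membered ring, with a carbon-carbon double bond in it. N1 and N4 are neutral there, and C9 is a ring methylene group.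

For this reaction's class there is a card (a summary in numbers, counted over reactions of one class), made from 30 reactions that we computed ourselves; as drawn, each is a 1,3-dipolar cycloaddition of an azomethine imine to an alkyne; all of them pair an azomethine imine with ethyne or a disubstituted alkyne. Energies are electronic energies at ωB97M-V/def2-TZVP//B3LYP-D3(BJ)/def2-SVP in the gas phase; a barrier counts from the separated molecules. The card's barriers: median 11.4 kcal/mol; eight in ten from 8.5 kcal/mol to 13.8 kcal/mol. With each member left out in turn, the median of the others misses its barrier by 1.9 kcal/mol on the mean and comes within two kcal/mol for 53% of them. The other members' median gives this reaction 11.5 kcal/mol. This reaction's calculated barrier is 8.6 kcal/mol. That lies at the lower edge of the span of the card's middle eight tenths, within 0.1 kcal/mol of that end. The estimate is 2.9 kcal/mol too high; this miss is larger than the card's mean error, 1.9 kcal/mol. At the saddle point, for C9-C2 eight of ten of the card's reactions have 2.11 Å to 2.28 Å, the card estimates 2.17 Å, and the calculation gives 2.11 Å; for N4-C5 eight of ten of the card's reactions have 2.30 Å to 2.55 Å, the card estimates 2.40 Å, and the calculation gives 2.39 Å.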